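`C[N+:5](=[CH2:1])[N-:6]C(=O)C(F)(F)F.C[C:4]#[C:7]C(F)(F)F`

On the drawing, C1-C4 and N6-C7 are the bonds to be made, and no bond has to be broken outright: `C[N+:5](=[CH2:1])[N-:6]C(=O)C(F)(F)F.C[C:4]#[C:7]C(F)(F)F>>C[N:5]1[CH2:1][C:4](C)=[C:7](C(F)(F)F)[N:6]1C(=O)C(F)(F)F`.

As drawn, from left to right, this step is a 1,3-dipolar cycloaddition of an azomethine imine to an alkyne.

Take the left-hand molecule, `[CH2:1]=[N+:5](C)[N-:6]C(=O)C(F)(F)F`, as a chain of three atoms: C1, N5 and N6. C1 is a methylene end, joined to N5 by a double bond. N5 carries a methyl group and the positive formal charge. N6 is joined to N5 by a single bond and carries the negative formal charge, and its other substituent is a trifluoroacetyl group, attached through the carbonyl carbon. The partner, `C[C:4]#[C:7]C(F)(F)F`, has a triple bond between C4 and C7, with a different group on each end: a methyl group on C4 and a trifluoromethyl group on C7.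

The product, `C[C:4]1=[C:7](C(F)(F)F)[N:6](C(=O)C(F)(F)F)[N:5](C)[CH2:1]1`, is a five-membered ring that runs N5, C1, C4, C7, N6 and back to N5. Neither nitrogen in it carries a formal charge. C1-N5 drops to a single bond, and C1 is now a ring methylene. C4-C7 drops to a double bond, the one double bond of the ring. The way round that the drawing gives matters to anyone making this compound: the methylene carbon is bonded to the methyl-bearing alkene carbon, and the acylated nitrogen is bonded to the alkene carbon with the trifluoromethyl group. The two fluorinated groups therefore stand on neighbouring ring atoms.

Reaction energies are differences between the separate, relaxed molecules of the two sides; all energies are electronic energies in the gas phase; the geometries come from B3LYP-D3(BJ)/def2-SVP and stay the same at both levels.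

This step's reaction energy is -58.7 kcal/mol at B3LYP-D3(BJ)/def2-SVP and -57.3 kcal/mol at ωB97M-V/def2-TZVP; the shift is +1.4 kcal/mol.

Among the 448 steps counted for this class, the shift has a median of +1.9 kcal/mol, eight of ten from +0.8 kcal/mol to +3.0 kcal/mol; this step, one of those counted, lies inside that span.

For a further step of this class, its reaction energy at B3LYP-D3(BJ)/def2-SVP plus 1.9 kcal/mol stands for the one at ωB97M-V/def2-TZVP, give or take 1.1 kcal/mol, as far as that span reaches from the median; such a margin covers the move from one level to the other and says nothing of the error left at the second; in this class the margin exceeds half of the median shift (1.1 kcal/mol against 1.9 kcal/mol): eight of ten counted steps shift the same way, by anything from +0.8 kcal/mol to +3.0 kcal/mol, so the rule gives the direction rather than the size.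

On this step: -58.7 kcal/mol plus 1.9 kcal/mol gives -56.8 kcal/mol, where ωB97M-V/def2-TZVP gives -57.3 kcal/mol; the two values lie 0.5 kcal/mol apart, inside the margin; taken over unchanged, the value at B3LYP-D3(BJ)/def2-SVP would lie 1.4 kcal/mol from the one at ωB97M-V/def2-TZVP.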